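`FC(F)(F)c1cccc(/[CH:1]=[CH:5]\[CH2:9][O:4][C:6](C(F)(F)F)=[NH:7])c1`

N7-C1 forms and O4-C9 breaks in the reaction `FC(F)(F)c1cccc(/[CH:1]=[CH:5]\[CH2:9][O:4][C:6](C(F)(F)F)=[NH:7])c1>>FC(F)(F)c1cccc([C@H:1]([NH:7][C:6](C(F)(F)F)=[O:4])[CH:5]=[CH2:9])c1`. The step drawn here, read from left to right, is a [3,3]-sigmatropic rearrangement of an allylic imidate to an amide (the Overman type). The reactant holds the reacting atoms as an open chain, in the order N7, C6, O4, C9, C5, C1. N7 carries one hydrogen and is double-bonded to C6. C6 also bears a trifluoromethyl group and is singly bonded to O4, the oxygen that links the imidate unit to the methylene carbon C9. C9 is attached to C5, and C5 is double-bonded to C1, with C9 and the aryl ring drawn on the same side of that double bond. C1 carries one hydrogen and the aryl ring, a benzene ring with a second trifluoromethyl group meta to C1. N7 and C1 stand at the two ends of the chain, so the new bond joins its termini, while O4-C9 is the middle bond of the chain. In the same step, C6-O4 rises to a double bond and N7-C6 drops to a single bond; C9-C5 rises to a double bond and C5-C1 drops to a single bond. The product `[CH2:9]=[CH:5][C@@H:1]([NH:7][C:6](=[O:4])C(F)(F)F)c1cccc(C(F)(F)F)c1` is an amide whose carbonyl carbon C6 keeps its trifluoromethyl group. C1 is now a stereocentre bearing hydrogen, the aryl ring, the amide nitrogen N7 and a vinyl group, which ends in the methylene carbon C9. Electronic energies in the gas phase, barriers from the reactant at its lowest located minimum; both levels on geometries from B3LYP-D3(BJ)/def2-SVP. The barrier of this step: 35.6 kcal/mol at B3LYP/def2-SVP; 33.6 kcal/mol at B3LYP-D3(BJ)/def2-SVP; the move, -2.0 kcal/mol. That move has a median of -3.6 kcal/mol in its class (211 steps computed alike) and runs from -6.0 kcal/mol to -2.0 kcal/mol in eight of ten: this step lies at the upper edge of that span. What carries over to a next step computed alike is the barrier at B3LYP/def2-SVP plus the class's median, with an allowance of 2.4 kcal/mol, as an estimate of the barrier at B3LYP-D3(BJ)/def2-SVP: in the class itself that held for eight of ten or more of the steps. With nothing added this step's barrier at B3LYP/def2-SVP lies 2.0 kcal/mol from the one at B3LYP-D3(BJ)/def2-SVP; the class's median brings it to 32.0 kcal/mol, which is 1.6 kcal/mol off: within the allowance. This step is one of the 211 steps counted.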